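`C[Si](C)(C)[N:7]=[N+:5]=[N-:6].CC[C:4]#[CH:9]>>CC[c:4]1[n:7]([Si](C)(C)C)[n:5][n:6][cH:9]1`

`C[Si](C)(C)[N:7]=[N+:5]=[N-:6].CS[C:4]#[CH:9]>>CS[c:4]1[n:7]([Si](C)(C)C)[n:5][n:6][cH:9]1`

The two reactions shown share their class: either one, taken from left to right as drawn, is a 1,3-dipolar cycloaddition of an azide to an alkyne.

The single change between the two structures is the group on C4: the ethyl member has an ethyl group there, bonded through carbon, and the methylthio member has a methylthio group, bonded through sulfur. The left-hand side of each reaction holds two separate molecules. One is the azide, with a trimethylsilyl group on N7 and the nitrogen chain N7, N5, N6. The other is the alkyne, with a triple bond C4-C9 and a hydrogen on C9. The right-hand side holds one molecule, a five-membered triazole ring made up of C4, N7, N5, N6 and C9, with the trimethylsilyl group still on N7. In both members two bonds form, N7-C4 and N6-C9, and the ring closes through them. No pair of atoms bonded on the left-hand side loses its bond altogether. Drawn with localised bonds, N7-N5 drops to a single bond and C4-C9 drops to a double bond. The changed group sits directly on C4, an atom whose bonds change, on both sides: at the alkyne end opposite C9 on the left, and on the ring carbon between N7 and C9 on the right.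

Either member's reaction energy is a difference between the separate, relaxed molecules of the two sides: right-hand side less left-hand side; a difference of 1.0 kcal/mol or less is too close to call; above that, the lower reaction energy is the more negative or less positive one; only the level changes; the reaction energies stay electronic and in the gas phase; the four numbers rest on the structures optimised at B3LYP-D3(BJ)/def2-SVP.

At B3LYP-D3(BJ)/def2-SVP the reaction energy of the ethyl member is -66.0 kcal/mol and that of the methylthio member -67.5 kcal/mol; the two differ by 1.5 kcal/mol, with the methylthio member the lower.

For the reaction energy at B3LYP-D3(BJ)/def2-TZVP the calculation returns -57.8 kcal/mol for the ethyl member and -58.7 kcal/mol for the methylthio member; the two differ by 0.9 kcal/mol: too close to call.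

On paper, the methylthio member's reaction forwards and the ethyl member's backwards add up to an exchange, whose energy is the methylthio member's reaction energy less the ethyl member's.

Putting B3LYP-D3(BJ)/def2-TZVP in place of B3LYP-D3(BJ)/def2-SVP shifts the ethyl member's reaction energy by +8.2 kcal/mol and the methylthio member's by +8.8 kcal/mol; with its sign, the difference is -1.5 kcal/mol before and -0.9 kcal/mol after the change, 0.6 kcal/mol apart.

For this class the count runs over 697 pairs, which draw on 504 reactions: by size, reaction energies shift by 8.3 kcal/mol in the median and differences change by 0.5 kcal/mol; eight in ten differences change by no more than 0.9 kcal/mol; a lower member can be named at B3LYP-D3(BJ)/def2-SVP in 438 pairs: at B3LYP-D3(BJ)/def2-TZVP the same member is lower in 390, the other in none, and the call is too close in 48; this pair was itself counted for the class.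

For one more pair from the class, estimate the difference at B3LYP-D3(BJ)/def2-TZVP by the one at B3LYP-D3(BJ)/def2-SVP; eight times out of ten the two lie within 0.9 kcal/mol; the ranking is kept in 390 of 438 ranked pairs; for a single reaction energy the median shift is 8.3 kcal/mol: at least twice a difference's 0.5 kcal/mol; agreement between the two settings is counted; the accuracy of either level is a separate matter.

This pair: a change of 0.6 kcal/mol in the difference, within the 0.9 kcal/mol that covers eight pairs in ten; at B3LYP-D3(BJ)/def2-SVP the lower reaction energy belongs to the methylthio member; at B3LYP-D3(BJ)/def2-TZVP the call is too close.

How often such an estimate holds was counted on some computed cases of the class; for further cases it may hold less often.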